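Two bonds have to go in `COC(=O)[C:1]1=[CH:9][C@H:5]2C[C@](C)(Br)[C@@H:4]1[O:7][C:8]2=O>>COC(=O)[C:1]1=[CH:4][C@@](C)(Br)C[CH:5]=[CH:9]1.O=[C:8]=[O:7]`: C5-C8 breaks and C4-O7 breaks, and the remaining changes are changes of bond order between atoms already joined.

As drawn, from left to right, this step is a retro-Diels-Alder loss of carbon dioxide from the bicyclic adduct of a 2-pyrone and an alkene.

The reactant, `COC(=O)[C:1]1=[CH:9][C@H:5]2C[C@](C)(Br)[C@@H:4]1[O:7][C:8]2=O`, is a bridged bicycle whose two bridgehead carbons are C4 and C5. Three bridges of two atoms each run between them. One bridge is the alkene, C1 and C9, joined by a double bond. One is a saturated pair of carbons: a ring methylene attached to C5 and a quaternary carbon attached to C4. The third is the lactone, with O7 attached to C4 and C8 attached to C5, and C8 also carries the carbonyl oxygen.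

Now the groups at the reacting atoms, as drawn. C1 carries the methyl ester and has C4 and C9 as its ring neighbours. C9 carries one hydrogen. C4 carries one hydrogen and stands next to the quaternary carbon, which bears a methyl group and a bromine. C5 carries one hydrogen and stands next to the ring methylene. The bromine and the methyl group therefore sit one atom away from C4, and the ester sits one atom away from both C4 and C9.

Leaving out the lactone bridge, the carbons C1, C9, C5, the methylene, the quaternary carbon and C4 form a six-membered carbocycle, and all six stay in that ring through the step. O7, C8 and the carbonyl oxygen leave as a unit.

In the ring, C1-C4 rises to a double bond, C5-C9 rises to a double bond, and C9-C1 drops to a single bond. The product `COC(=O)[C:1]1=[CH:4][C@@](C)(Br)C[CH:5]=[CH:9]1` is thus a cyclohexadiene with the ester on C1, where the two double bonds meet across the C9-C1 link. The quaternary carbon keeps its methyl group and its bromine, and it stands between C4 and the methylene. C4 and C5, stereocentres in the reactant, are alkene carbons in this product. In the departing unit, O7-C8 rises to a double bond, which gives `O=C=O`, carbon dioxide.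

Energies are electronic, at B3LYP-D3(BJ)/def2-SVP in the gas phase, counted from the minimum at the reactant end of the path; how far a bond has come means the share made of its change in Wiberg bond order between the path's two ends. The step has a barrier of 34.0 kcal/mol and a reaction energy of -10.1 kcal/mol. The saddle point in numbers: C5-C8 1.86 Å (bond order 0.52) and C4-O7 2.09 Å (bond order 0.31). On the mean the two breaking bonds have come 55% of their way at the saddle point; the 246 steps of its class computed alike show a median of 54%, eight of ten between 53% and 55%: this step lies at the upper edge of that span, within a point of its end. Halved at the median of their reaction energies, -9.5 kcal/mol, these steps show a median of 54% at the saddle points of the more downhill half and of 54% in the other half: within a point of each other: in this class the two halves do not part; this step is of the more downhill half. Three classes, computed alike and ordered by their median reaction energies, each with that median and, behind it, the median of how far the bonds have come at its saddle points: 40 steps of the kind an addition of a singlet carbene to an alkene (cyclopropanation): -47.4 kcal/mol, 34%; this step's own class, 246 steps: -9.5 kcal/mol, 54%; 422 steps of the kind a Diels-Alder reaction of an azine with an alkene: -5.7 kcal/mol, 42%. Of every 100 steps of this step's class 0 have the bond in C5-C8's place further along at the saddle point, 100 the one in C4-O7's place, and in 0 the two are level or no call can be made; in this step C4-O7 is the further along. On a next step of this step's class allow for one point to either side of the class's median: eight of ten or more of its steps lie within that. At ωB97M-V/def2-TZVP the median reaction energy for this step's class would be about -6 kcal/mol in place of -9.5 kcal/mol. At ωB97M-V/def2-TZVP the median reaction energy for the Diels-Alder reaction of an azine with an alkene would be about -12 kcal/mol in place of -5.7 kcal/mol.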